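At the reactant end of the path, before any bond has started to change, there are two separate molecules. The whole step, with its reacting atoms labelled, runs `N#Cc1ccc([C:2]#[N+:1][S-:9])cc1.C[C:3]#[C:4]Br>>C[c:3]1[s:9][n:1][c:2](-c2ccc(C#N)cc2)[c:4]1Br`. The step drawn here, read from left to right, is a 1,3-dipolar cycloaddition of a nitrile sulfide to an alkyne.

What is the first molecule? It is `N#Cc1ccc([C:2]#[N+:1][S-:9])cc1`, the nitrile sulfide. Its reacting atoms make up a chain of three: C2, N1 and S9, in that sequence. C2 is triple-bonded to N1. N1 carries a formal plus charge. S9 stands at the end of the chain, is bonded to N1 alone, and carries a formal minus charge.

What does that chain bear? C2 carries a benzene ring, and the ring has a cyano group para to C2. This cyano group keeps its drawn triple bond on both sides of the reaction. N1 and S9 bear no further group.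

What is the second molecule? It is `C[C:3]#[C:4]Br`, the alkyne, with C3 and C4 joined by a triple bond. C3 carries a methyl group and C4 carries a bromine atom, so the two alkyne carbons differ in what they bear.

Which bonds form between the two molecules? There are two. C2-C4 forms, joining the aryl-bearing carbon of the chain to the bromine-bearing carbon of the alkyne. S9-C3 forms, joining the sulfur end of the chain to the methyl-bearing carbon.

Does any bond break? The list of changes has none that is lost outright. C2-N1 is drawn as a triple bond in the nitrile sulfide and as a ring bond in the product. C4-C3 is likewise drawn as a triple bond in the alkyne and as a ring bond in the product.

What stands at the product end? The product is `C[c:3]1[s:9][n:1][c:2](-c2ccc(C#N)cc2)[c:4]1Br`. Its new ring has five members: one sulfur, one nitrogen and three carbons. Read around, the ring runs S9, N1, C2, C4, C3 and back to S9.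

Where do the groups end up? The methyl group stays on C3, the ring neighbour of S9. The bromine atom stays on C4, between C3 and C2. The cyano-bearing benzene ring stays on C2, the ring neighbour of N1.

A bond's progress is the share made of its change in Wiberg bond order from end to end of the path; the energies, electronic, in the gas phase, at B3LYP-D3(BJ)/def2-SVP, count from the complex of the two partners. This step's barrier is 17.1 kcal/mol and its reaction energy -74.6 kcal/mol. The saddle point in numbers: C2-C4 2.37 Å (bond order 0.21) and S9-C3 2.73 Å (bond order 0.22).

There the two forming bonds have come 18% of their way on the mean; in its class, 205 steps computed alike, the median is 18% and eight of ten lie between 16% and 20%: this step lies inside that span. Of these steps the half with a reaction energy of -75.4 kcal/mol or under has its saddle points at a median of 17%, the other half at 19%: in this class the bonds have come less far at the saddle points of the more downhill steps; this step is of the less downhill half. Taken class by class, 87 classes computed alike: the classes' saddle points lie at a median of 27% in the third with the most downhill median reaction energies (-107.9 kcal/mol to -31.5 kcal/mol), 39% in the middle third, 51% in the third at the uphill end (-9.5 kcal/mol to +39.7 kcal/mol); this step's class, at -75.4 kcal/mol, belongs to the first third; for related steps textbooks know this direction, the more downhill the earlier the saddle point, as the Hammond postulate. Within 2 points of the median of this step's class: there lie eight of ten or more of its steps, and so much a next step of the class has to allow for; less far the more downhill that next step is. This step's reaction energy is better taken from ωB97M-V/def2-TZVP, which on the same geometries gives -84.6 kcal/mol. At ωB97M-V/def2-TZVP the median reaction energy for this step's class would be about -83 kcal/mol in place of -75.4 kcal/mol.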